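The forecaster could see the structures, the bonds that change, the level and the medium. It could see no number of the calculation. I begin with the same drawing: `O=[C:6]=[NH:1].C=[CH:9][CH:10]([OH:2])[NH:7]C>>C=[CH:9][C:6](=O)[NH2:1].C[NH:7][CH:10]=[O:2]`. Partner A is `C=[CH:9][CH:10]([OH:2])[NH:7]C`, which bears O2, H2, N7, C9 and C10, and partner B is `[NH:1]=[C:6]=O`, which bears N1 and C6. The products are `C=CC(N)=O` and `CNC=O`.

I read the atoms next. In partner A, C10 carries the hydroxyl oxygen O2, the methylamino nitrogen N7 and the vinyl carbon C9. H2 is bonded to O2. In partner B, C6 is double-bonded to N1 and to an oxygen. I count four bonds that form or break: C6-C9 and N1-H2 form, C10-C9 and O2-H2 break. C10-O2 rises to a double bond, and C6-N1 drops to a single bond. That gives me six atoms in the ring at the transition state: H2, O2, C10, C9, C6 and N1.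

Now the forecaster's reasoning. The forecaster pictured one cyclic shift with all four bonds changing together. It reasoned that the methylamino group on C10 and the electrophilic carbon C6 would help. It judged that breaking a carbon-carbon single bond in a neutral step would cost a good deal. The forecaster concluded with one figure for the barrier above the complex. It expected a clearly downhill step because both products are amides. It reasoned that this release of energy and the polarised ring would give a balanced transition state. It expected H2 roughly midway between O2 and N1. It guessed a length for C6-C9 on the same picture, and it guessed one for N1-H2. The forecaster concluded that the transition state would be central.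

I leave the forecast now and go to the calculation. The saddle point has a single imaginary frequency of 541i cm-1. The path runs in one stage.

How high is the climb? Barriers are counted from the complex of the two partners; unless something else is named they are given in electronic energy, in the gas phase, at ωB97M-V/def2-TZVP//B3LYP-D3(BJ)/def2-SVP. One reference point is a barrier in electronic energy above the separated molecules at B3LYP-D3(BJ)/def2-SVP in the gas phase that comes to 34.3 kcal/mol. The climb that matters here is a barrier in electronic energy above the complex of the two partners at ωB97M-V/def2-TZVP//B3LYP-D3(BJ)/def2-SVP in the gas phase that comes to 47.1 kcal/mol. The blind forecast of 30.0 kcal/mol for the barrier in electronic energy above the complex of the two partners at ωB97M-V/def2-TZVP//B3LYP-D3(BJ)/def2-SVP in the gas phase lies 17.1 kcal/mol under the calculated value. Across the whole step I get a reaction energy in electronic energy between the minima at the two ends of the path at ωB97M-V/def2-TZVP//B3LYP-D3(BJ)/def2-SVP in the gas phase that comes to -27.1 kcal/mol.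

Geometry next, and I take the forming carbon-carbon bond to begin with. The optimised structure has a C6-C9 distance of 1.76 Å at the transition state. The forecast of 2.10 Å for C6-C9 is 0.34 Å longer than the calculated value. The same bond stands at a C6-C9 distance of 1.50 Å at the product end of the path.

I turn to the hydrogen and its new partner. Here I find an N1-H2 distance of 1.56 Å at the transition state. The forecast of 1.30 Å for N1-H2 is 0.26 Å shorter than the calculated value. This bond stands at an N1-H2 distance of 1.02 Å at the product end of the path.

Then the two breaking bonds. They start from a C10-C9 distance of 1.52 Å at the reactant end of the path and an O2-H2 distance of 0.97 Å. In the saddle structure I read a C10-C9 distance of 1.77 Å at the transition state and an O2-H2 distance of 1.03 Å.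

Lengths are settled, so I go to the electrons. Bond orders are Wiberg bond orders in the IAO basis and charges are IAO charges, at B3LYP-D3(BJ)/def2-SVP. On the carbon of partner B I have C6 with a charge of 0.53 e at the reactant end of the path and C6 with a charge of 0.44 e at the transition state. Its nitrogen shows N1 with a charge of -0.48 e at the reactant end of the path and N1 with a charge of -0.57 e at the transition state. Between the molecules, partner A has given up 0.32 e of charge at the transition state, and partner B has taken up 0.32 e of charge at the transition state.

The orbitals come next. The gap from the HOMO of partner B to the LUMO of partner A at B3LYP-D3(BJ)/def2-SVP, 8.3 eV, is larger than the gap from the HOMO of partner A to the LUMO of partner B at B3LYP-D3(BJ)/def2-SVP, 6.3 eV.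

What does it cost to bend the two molecules into shape? The electronic distortion energy of partner A at B3LYP-D3(BJ)/def2-SVP in the gas phase, 37.7 kcal/mol, is smaller than that of partner B, 39.6 kcal/mol. Against that stands an electronic interaction energy of -42.9 kcal/mol between the two distorted partners at the transition state at B3LYP-D3(BJ)/def2-SVP in the gas phase.

One question remains: how far has each bond come? The bond order of N1-H2 at the transition state, 0.24, is smaller than that of C6-C9, 0.58, and the bond order of C10-C9 at the transition state, 0.66, and that of O2-H2, 0.63, are about the same. C6-C9 has made 59% of its change in bond order at the transition state. C10-C9 has made 33% of its change in bond order. N1-H2 has made 24% of its change in bond order. O2-H2 has made 24% of its change in bond order. For the two hydrogen moves, along the path O2-H2 and N1-H2 change together. I also note a synchronicity of 0.77 at the transition state. The four forming and breaking bonds have made 35% of their change in bond order on average at the transition state. The blind forecast that the transition state would be central does not hold: the transition state is early.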